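Notes to self on `C=[C:9](C)[O:2][N:5](O)[NH2:4]>>C=[C:9](C)[NH2:4].O[N:5]=[O:2]`. Start with what the drawing shows. The reactant `C=[C:9](C)[O:2][N:5]([NH2:4])O` has C9 as the inner carbon of an isopropenyl group: it carries a methyl group, a double bond to a terminal methylene, and the ether oxygen O2. O2 is joined to N5, and N5 bears a hydroxyl group and the amino nitrogen N4. So C9, O2, N5 and N4 make a chain, and the products tell what must happen to it. C9-N4 forms. C9-O2 breaks. N5-N4 breaks. N5-O2 rises to a double bond. What leaves is the enamine `C=C(C)N` and `O=NO`. At the transition state the reacting atoms form a ring of four atoms.

What would one say from the structures alone? The forecaster reasoned that the nitrogen-nitrogen bond is the weakest in the molecule (a mistake, since the N5-O2 bond is weaker) and should therefore stretch first. It thought that this stretching frees N4 to swing toward C9, so that the new carbon-nitrogen bond would come second. The forecaster pictured a recognisable opening phase of nitrogen-nitrogen stretching before the rest, and so it expected a path in two stages through one saddle. The forecaster judged that the small ring costs energy, but it expected the weak breaking bond and the release of energy to keep the barrier down. For the position it reasoned that a carbon-nitrogen contact already developed beside a carbon-oxygen bond still in place should put the transition state in the middle.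

Now along the computed path. Two conventions before any number: by bond order is meant the Wiberg bond order in the IAO basis, and unless something else is named, an energy here is an electronic energy at B3LYP-D3(BJ)/def2-SVP in the gas phase, and a barrier is counted from the minimum at the reactant end of the path.

Stop on the way up and look at all three bonds that form or break. 26% into the stretch of the path in which the bonds change, the electronic energy at B3LYP-D3(BJ)/def2-SVP in the gas phase stands at 48.2 kcal/mol above the minimum at the reactant end of the path; C9-N4 is 1.97 Å long (bond order 0.33), C9-O2 is 1.75 Å long (0.65), N5-N4 is 1.43 Å long (1.00).

Where is the top? The transition state comes at 36% of the stretch of the path in which the bonds change. On that position, the blind forecast that the transition state would be central does not hold: judged by how far the bond changes have come, the transition state is early. The height of the saddle comes out as a 53.1 kcal/mol barrier in electronic energy above the minimum at the reactant end of the path at B3LYP-D3(BJ)/def2-SVP in the gas phase. A single point on the same geometry gives a 53.2 kcal/mol barrier in electronic energy above the minimum at the reactant end of the path at ωB97M-V/def2-TZVP//B3LYP-D3(BJ)/def2-SVP in the gas phase. For the height, then: the blind forecast of 32.0 kcal/mol for the barrier in electronic energy above the minimum at the reactant end of the path at B3LYP-D3(BJ)/def2-SVP in the gas phase was 21.1 kcal/mol too low.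

Which bonds carry the saddle point? At the transition state, C9-N4 is further along than N5-N4, and at the transition state, C9-O2 is further along than N5-N4.

Next look beyond the top, at what is left of the link between the two nitrogens once C9 has changed partners. 76% into the stretch of the path in which the bonds change, the electronic energy at B3LYP-D3(BJ)/def2-SVP in the gas phase stands at 5.2 kcal/mol above the minimum at the reactant end of the path; C9-N4 is 1.42 Å long (bond order 1.06), C9-O2 is 2.31 Å long (0.02), N5-N4 is 1.85 Å long (0.35).

The midpoints of the bond changes locate each one on the path. C9-O2 reaches half of its change at 34% of the stretch of the path in which the bonds change. C9-N4 reaches half of its change at 39% of that stretch. N5-N4 reaches half of its change at 66% of that stretch. Along the path C9-O2 changes before N5-N4.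

Now the sequence of the two bonds to N4. The blind forecast that N5-N4 would change before C9-N4 along the path does not hold: along the path C9-N4 changes before N5-N4.

The forecast that the path would run in two stages does not hold: the path has a single stage.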